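The drawing `C[C@@H:4]1[C:5](=O)[CH:2]=[C:7]1c1ccc(C#N)cc1>>C/[CH:4]=[C:7](/c1ccc(C#N)cc1)[CH:2]=[C:5]=O` shows which groups sit at the reacting atoms. C4, a stereogenic carbon of a four-membered ring ketone, bears a methyl group and a hydrogen. Its ring neighbour C5 is the carbonyl carbon, and its other ring neighbour C7 carries a phenyl ring with a cyano group para to the point of attachment. C2, the fourth ring atom, bears a hydrogen, lies between C5 and C7, and is joined to C7 by the ring's one carbon-carbon double bond. The ring opens at one place: C5-C4 breaks, the bond between the carbonyl carbon and the methyl-bearing carbon, and the four-membered ring is gone. In the same step C2-C7 drops to a single bond, C5-C2 rises to a double bond and C7-C4 rises to a double bond. The product is an open chain in which C5 is the central carbon of a ketene, double-bonded to C2 and to its oxygen. C4 is no longer stereogenic; it is an alkene carbon, double-bonded to C7, and the new double bond is drawn with the methyl group opposite the aryl ring.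

We have computed 40 reactions of this reaction's class ourselves and counted them into a card (a summary in numbers, counted over reactions of one class); as drawn, each of them is an electrocyclic ring opening of a cyclobutenone to a vinylketene; these reactions all start from a 4-methylcyclobutenone with a group at position 3; of each the card counts the path that forms the new stereogenic double bond in the (E) form. All energies here are electronic, at ωB97M-V/def2-TZVP//B3LYP-D3(BJ)/def2-SVP in the gas phase, and a barrier is measured from the minimum at the reactant end of the path. The card's barriers have a median of 31.4 kcal/mol; eight of ten lie between 28.8 kcal/mol and 32.1 kcal/mol. The card checks itself: one member is left out and estimated by the median of the rest, and so each in turn; the mean miss is 1.0 kcal/mol, and for 78% of the members the estimate comes within two kcal/mol. For this reaction the estimate, the median of the other members, is 31.4 kcal/mol. The calculation on this reaction itself puts the barrier at 31.2 kcal/mol. This barrier lies inside the span in which eight of ten of the card's barriers lie. The estimate came out 0.2 kcal/mol too high, a miss smaller than the card's mean error of 1.0 kcal/mol. At the saddle point, in eight of ten of the card's reactions C5-C4 measures between 2.09 Å and 2.14 Å; the card's estimate is 2.11 Å, the calculated length 2.10 Å.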